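The forecaster had before it the two drawn molecules, the list of bonds that change, and the question asked; it had no geometry, no energy and no bond order from any calculation. As drawn, partner A is `[NH2:3][CH:4]=O`, which bears H4, N3, C4 and H3, and partner B is `[H]/[N:5]=[CH:6]\CC`, which bears N5 and C6. Four bonds to hydrogen are at stake. C4-H4 breaks and C6-H4 forms, which carries the formyl hydrogen to the imine carbon. N3-H3 breaks and N5-H3 forms, which carries the amide hydrogen to the imine nitrogen. The reacting atoms C4, H4, C6, N5, H3 and N3 close a ring of six at the transition state, and the products are `CCCN` and `N=C=O`.

From these structures the forecaster reasoned that H4 would move as a hydride. It thought that the loss at C4 would be made good as N3 gave up H3 and fed its lone pair toward C4. The forecaster judged partner A to be a reluctant giver of hydrogen, and it expected the barrier to reflect that while staying under the cost of simple homolysis. The ethyl group on C6 was expected to make the hydride attack slightly harder. On geometry, the forecaster argued that the proton shift between the two nitrogens should run easily. It therefore expected N3-H3 to be stretched at the saddle point while C6-H4 would still be long. With both hydrogens pictured near the middle of their journeys, the forecaster concluded that the transition state would be central.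

The calculated geometry can be set beside this. The saddle point shows 1.59 Å for C6-H4 and 1.12 Å for N5-H3 and 1.25 Å for C4-H4 and 1.53 Å for N3-H3 at the transition state. For the electronic side a convention is needed: bond orders are Wiberg bond orders in the IAO basis and charges are IAO charges, at B3LYP-D3(BJ)/def2-SVP. By that count, N3-H3 has covered 68% of the way to its product bond order at the transition state, and N5-H3 has covered 66% of the way to its product bond order. For the carbon-bound hydrogen, C4-H4 has covered 31% of the way to its product bond order, and C6-H4 has covered 30% of the way to its product bond order. Over the whole ring, on average the four forming and breaking bonds stand at 49% of their change in bond order. As to the course of the reaction, the path has a single stage.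

The height of the saddle point comes next, and again a convention is stated once: unless something else is named, an energy here is an electronic energy at ωB97M-V/def2-TZVP on geometries from B3LYP-D3(BJ)/def2-SVP in the gas phase, and a barrier is counted from the complex of the two partners. The calculation gives a 46.5 kcal/mol barrier in electronic energy above the complex of the two partners at ωB97M-V/def2-TZVP//B3LYP-D3(BJ)/def2-SVP in the gas phase. Between the ends of the path it gives a reaction energy of -0.2 kcal/mol in electronic energy between the minima at the two ends of the path at ωB97M-V/def2-TZVP//B3LYP-D3(BJ)/def2-SVP in the gas phase. A decomposition of the saddle point into its partners is also available, and there the electronic distortion energy of partner B at B3LYP-D3(BJ)/def2-SVP in the gas phase, 8.3 kcal/mol, is smaller than that of partner A, 74.7 kcal/mol.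

The guesses can now be taken one at a time. On the energy, the blind forecast of 32.0 kcal/mol for the barrier in electronic energy above the complex of the two partners at ωB97M-V/def2-TZVP//B3LYP-D3(BJ)/def2-SVP in the gas phase came out 14.5 kcal/mol too low. On the forming bond to carbon, the blind forecast of 1.45 Å for C6-H4 at the transition state came out 0.14 Å too short, which counts as a hit. On the breaking bond at nitrogen, the forecast of 1.25 Å for N3-H3 came out 0.28 Å too short. On the character of the saddle point, the blind forecast that the transition state would be central holds: this is a central transition state.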